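Which bonds change between the two sides of `FC(F)(F)[C:3]#[N+:4][S-:9].CS(=O)(=O)[C:5]#[N:7]>>CS(=O)(=O)[c:5]1[s:9][n:4][c:3](C(F)(F)F)[n:7]1`?

The step drawn here, read from left to right, is a 1,3-dipolar cycloaddition of a nitrile sulfide to a cyano group.

C3-N7 and S9-C5 are the bonds to be made, and the drawing has none that is broken outright. The left side holds two molecules. The first, `FC(F)(F)[C:3]#[N+:4][S-:9]`, is the nitrile sulfide: C3 carries the trifluoromethyl group, N4 bears a formal positive charge, and S9 at the end of the chain bears a formal negative charge. The second, `CS(=O)(=O)[C:5]#[N:7]`, holds the cyano group, C5 and N7, with a methylsulfonyl group on C5. The right side holds one molecule, `CS(=O)(=O)[c:5]1[s:9][n:4][c:3](C(F)(F)F)[n:7]1`, which has a five-membered ring of one sulfur, two nitrogen and two carbon atoms, and which bears no formal charge. The new C3-N7 bond joins the carbon of the nitrile sulfide to the nitrogen of the cyano group, and the new S9-C5 bond joins the sulfur of the nitrile sulfide to the carbon of the cyano group. Three ring atoms, C3, N4 and S9, come from the first molecule, and two, C5 and N7, come from the second. C3-N4 and N7-C5 are triple bonds on the left and ring bonds on the right.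

In this class two molecules become one; everything here is at B3LYP-D3(BJ)/def2-SVP in the gas phase, the geometries and harmonic frequencies too; a reaction energy here is the product side's energy less the reactant side's, taken between the separate, relaxed molecules of the two sides. The correction of this step is +3.6 kcal/mol: its reaction energy is -67.6 kcal/mol in electronic energy and -64.0 kcal/mol with zero-point energy. The correction is a change in zero-point energy, the energy that every vibration keeps even at absolute zero: one molecule made from two has more vibrations than the two had together. Whatever the class, over 22,029 computed steps in which two molecules become one, the largest with 28 non-hydrogen atoms, +4.5 kcal/mol is the median correction, and from +3.4 kcal/mol to +5.6 kcal/mol lie four in five; a step of an unknown class can go by this: add 4.5 kcal/mol to its electronic reaction energy, give or take 1.1 kcal/mol. That margin comes from the classes counted, most of them cycloadditions, and holds less often outside them. +3.7 kcal/mol is the median correction of 61 counted steps of this one class; four in five of them lie from +3.4 kcal/mol to +4.9 kcal/mol; this step's own correction lies inside that range. To estimate the reaction energy with zero-point energy of a further step of this class, add 3.7 kcal/mol to its electronic reaction energy and allow 1.2 kcal/mol, as far as that range reaches from the median; the margins told here describe the correction's spread, not the reaction energy's accuracy. Worked on this step, the rule by the count of molecules gives -63.1 kcal/mol; computed: -64.0 kcal/mol; 0.9 kcal/mol apart, inside the count's margin of 1.1 kcal/mol. By the class's rule the estimate is -67.6 kcal/mol plus 3.7 kcal/mol, or -63.9 kcal/mol: a gap of 0.1 kcal/mol to the computed -64.0 kcal/mol, inside that rule's margin of 1.2 kcal/mol; on this step the class's rule is the closer of the two.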